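Question: how high is the barrier of the step `CC(=O)c1ccc([C@H:6]([CH:9]=[CH2:3])[O:2][C:5]#[N:4])cc1>>CC(=O)c1ccc(/[CH:6]=[CH:9]\[CH2:3][N:4]=[C:5]=[O:2])cc1` at each of four levels of theory, and what reaction energy does each level give?

At the saddle point the reacting atoms form a ring of six atoms: C6, O2, C5, N4, C3 and C9. Each of them can be picked out in the drawing. In the reactant C6 carries the benzene ring with its acetyl group, a vinyl group made of C9 and C3, and O2. O2 carries the cyano group, in which C5 is triply bonded to N4. Read along the chain from N4 through C5, O2, C6 and C9 to C3, and its two ends are the atoms that have to meet. N4-C3 forms and O2-C6 breaks. In the same step C5-O2 rises to a double bond, C6-C9 rises to a double bond, C9-C3 drops to a single bond and N4-C5 drops to a double bond. The benzene ring and the acetyl group are drawn alike on both sides. The step drawn here, read from left to right, is a [3,3]-sigmatropic rearrangement of an allylic cyanate or thiocyanate to an isocyanate or isothiocyanate.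

The saddle point and the minima on both sides were optimised at B3LYP-D3(BJ)/def2-SVP in the gas phase. Every other level is a single point on those structures. How high is the barrier on them? What reaction energy belongs to it? In which direction, and by how much, does each other level shift the barrier?

Here the level is B3LYP-D3(BJ)/def2-SVP in the gas phase, energies are told in electronic energy and a barrier is measured from the reactant at its lowest located minimum, save where something else is named. The step has a barrier that comes to 12.3 kcal/mol above the reactant at its lowest located minimum, in electronic energy at B3LYP-D3(BJ)/def2-SVP in the gas phase. Its two ends are separated by a reaction energy that comes to -33.5 kcal/mol between the reactant and the product, each at its lowest located minimum, in electronic energy at B3LYP-D3(BJ)/def2-SVP in the gas phase.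

The basis set is the one thing that changes in the next single point. The calculation now has a barrier that comes to 11.0 kcal/mol above the reactant at its lowest located minimum, in electronic energy at B3LYP-D3(BJ)/6-31G(d)//B3LYP-D3(BJ)/def2-SVP in the gas phase. Going from B3LYP-D3(BJ)/def2-SVP to B3LYP-D3(BJ)/6-31G(d)//B3LYP-D3(BJ)/def2-SVP, in electronic energy in the gas phase, lowers the barrier, counted from the reactant at its lowest located minimum, by 1.3 kcal/mol. The two ends are now separated by a reaction energy that comes to -30.6 kcal/mol between the reactant and the product, each at its lowest located minimum, in electronic energy at B3LYP-D3(BJ)/6-31G(d)//B3LYP-D3(BJ)/def2-SVP in the gas phase.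

The basis set of that single point stays in the next one, and the functional changes. The step here has a barrier that comes to 20.8 kcal/mol above the reactant at its lowest located minimum, in electronic energy at M06-2X/6-31G(d)//B3LYP-D3(BJ)/def2-SVP in the gas phase. Going from B3LYP-D3(BJ)/def2-SVP to M06-2X/6-31G(d)//B3LYP-D3(BJ)/def2-SVP, in electronic energy in the gas phase, raises the barrier, counted from the reactant at its lowest located minimum, by 8.5 kcal/mol. The two ends stand at a reaction energy that comes to -26.9 kcal/mol between the reactant and the product, each at its lowest located minimum, in electronic energy at M06-2X/6-31G(d)//B3LYP-D3(BJ)/def2-SVP in the gas phase.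

Functional and basis set both differ from those of the optimisation in the remaining single point. There the step has a barrier that comes to 14.1 kcal/mol above the reactant at its lowest located minimum, in electronic energy at PBE0-D3(BJ)/def2-TZVP//B3LYP-D3(BJ)/def2-SVP in the gas phase. Going from B3LYP-D3(BJ)/def2-SVP to PBE0-D3(BJ)/def2-TZVP//B3LYP-D3(BJ)/def2-SVP, in electronic energy in the gas phase, raises the barrier, counted from the reactant at its lowest located minimum, by 1.8 kcal/mol. The two ends close the account with a reaction energy that comes to -33.1 kcal/mol between the reactant and the product, each at its lowest located minimum, in electronic energy at PBE0-D3(BJ)/def2-TZVP//B3LYP-D3(BJ)/def2-SVP in the gas phase.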